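Question: for the rearrangement `C[C:8](=[CH2:6])[O:2][CH2:7]/[CH:5]=[CH:4]/F>>C[C:8]([CH2:6][C@@H:4](F)[CH:5]=[CH2:7])=[O:2]`, how high is the barrier, how long are the two reacting bonds at the saddle point, and where along the way does the transition state lie?

On seeing the structures, the forecaster thought of a sigmatropic shift of an allyl vinyl ether running through a cyclic array of the reacting atoms. The drawn structures show what has to happen. In `[CH2:6]=[C:8](C)[O:2][CH2:7]/[CH:5]=[CH:4]/F` the oxygen O2 links the carbon C8, which bears a methyl group and the methylene end C6, to the methylene carbon C7. C7 is joined to C5, and C5 to C4, which bears the fluorine. On the way to `[CH2:7]=[CH:5][C@H:4](F)[CH2:6][C:8](C)=[O:2]`, C6-C4 forms and O2-C7 breaks. C8-O2 rises to a double bond and C7-C5 rises to a double bond. C6-C8 drops to a single bond and C5-C4 drops to a single bond.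

The forecaster reasoned that the new carbonyl group would supply the driving force. It reasoned that the methyl group on C8 should bring the barrier down somewhat relative to an unsubstituted ether. The fluorine on C4 was expected to push the other way, and the forecaster concluded that the net effect would be an increase of the barrier over the plain system. The fluorine was also expected to stretch the forming bond a little. In the chair arrangement both reacting bonds were expected at intermediate distances, and the forecaster pictured a balanced geometry that would be central.

Now the calculation, geometry before energy. The reacting atoms form a ring of six atoms at the saddle point, in a chair shape, and the optimised structure has a single imaginary frequency of 477i cm-1. The new carbon-carbon contact comes out as C6-C4 at 2.31 Å at the transition state, against C6-C4 at 1.53 Å at the product end of the path. On this distance, the blind forecast of 2.22 Å for C6-C4 at the transition state came out 0.09 Å too short, which counts as a hit. The carbon-oxygen bond starts as O2-C7 at 1.42 Å at the reactant end of the path, and the saddle point shows O2-C7 at 1.91 Å at the transition state. The forecast of 1.95 Å for O2-C7 came out 0.04 Å too long, which counts as a hit.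

How far have the two bonds come by then? A convention is needed here: by bond order is meant the Wiberg bond order in the IAO basis, by charge the IAO charge, at B3LYP-D3(BJ)/def2-SVP. The saddle point carries a bond order of 0.31 for C6-C4 at the transition state and a bond order of 0.44 for O2-C7. Turned into progress, C6-C4 has made 32% of its change in bond order, and O2-C7 has made 53% of its change in bond order. For the pair, on average the two forming and breaking bonds stand at 43% of their change in bond order. The four bonds that only change their order stand between single and double, with a bond order of 1.36 for C8-O2, a bond order of 1.40 for C7-C5 and a bond order of 1.48 for C6-C8, and with a bond order of 1.47 for C5-C4. As to the place of the saddle point along the way, the blind forecast that the transition state would be central holds: the transition state is central.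

The energy remains, and it needs its convention too: what follows is electronic energy at ωB97M-V/def2-TZVP on geometries from B3LYP-D3(BJ)/def2-SVP in the gas phase wherever nothing else is named, with each barrier counted from the reactant at its lowest located minimum. The rearrangement has a reaction energy in electronic energy between the separate, relaxed molecules of the two sides at ωB97M-V/def2-TZVP//B3LYP-D3(BJ)/def2-SVP in the gas phase that comes to -21.3 kcal/mol. For the climb the calculation finds a 32.5 kcal/mol barrier in electronic energy above the reactant at its lowest located minimum at ωB97M-V/def2-TZVP//B3LYP-D3(BJ)/def2-SVP in the gas phase. Set against that number, the blind forecast of 28.0 kcal/mol for the barrier in electronic energy above the reactant at its lowest located minimum at ωB97M-V/def2-TZVP//B3LYP-D3(BJ)/def2-SVP in the gas phase came out 4.5 kcal/mol too low.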